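How high is the barrier of the step `C/[N:5]=[C:7](\C1CCC1)[O:9][c:3]1ccccc1>>C[N:5]([C:7](C1CCC1)=[O:9])[c:3]1ccccc1`, and what does its transition state look like?

The fairest way in is through somebody who answered this blind. The forecaster could see the two structures, the bonds that change, the level and the medium. The forecaster could see no number of the calculation, neither an energy nor a length.

The step drawn here, read from left to right, is a Chapman rearrangement.

Let us read the drawing with the same eyes. On the left, the phenyl ring is joined through its carbon C3 to O9, and O9 is joined to C7. C7 also carries a cyclobutane ring and is double-bonded to N5, and N5 carries a methyl group. On the right, C3 is bonded to N5, and O9 is the carbonyl oxygen on C7. So C3-N5 forms and C3-O9 breaks in the same step. O9-C7 rises to a double bond, and C7-N5 drops to a single bond.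

Now follow the forecaster's reasoning. The forecaster pictured the lone pair of N5 attacking C3. The forecaster judged this attack to be a nucleophilic aromatic substitution in character. The forecaster reasoned that the ring would have to accept electron density at C3, and that a plain phenyl ring would be a poor acceptor. It concluded that the barrier should be high. The forecaster argued that the amide should be much more stable than the starting molecule, and it reasoned that the step would release energy. It reasoned that this release should pull the saddle point toward the reactant side. The forecaster thought that the bond formation needed at C3 would keep the saddle point close to balanced. The forecaster expected both partial bonds to be long and rather similar, with C3-N5 a little longer than C3-O9. It concluded that the transition state would be central.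

Now we can turn to the calculation, and energies come in here. Barriers are counted from the reactant at its lowest located minimum; unless something else is named they are given in electronic energy, in the gas phase, at M06-2X/def2-TZVP//B3LYP-D3(BJ)/def2-SVP. The barrier in electronic energy above the reactant at its lowest located minimum in the gas phase, always with the saddle point and the minima on both sides as optimised at B3LYP-D3(BJ)/def2-SVP, comes to 40.3 kcal/mol at B3LYP-D3(BJ)/def2-SVP, 40.3 kcal/mol at B3LYP/6-31G(d), 42.7 kcal/mol at M06-2X/6-311+G(d,p), 40.9 kcal/mol at ωB97X-D/def2-SVP and 43.2 kcal/mol at M06-2X/def2-TZVP. The blind forecast of 40.0 kcal/mol for the barrier in electronic energy above the reactant at its lowest located minimum at M06-2X/def2-TZVP//B3LYP-D3(BJ)/def2-SVP in the gas phase came out 3.2 kcal/mol too low.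

What does a surrounding medium do to the climb? Going from the gas phase to the SMD (solvation model based on density) continuum model of toluene at B3LYP-D3(BJ)/def2-SVP, in electronic energy, lowers the barrier, counted from the reactant at its lowest located minimum, by 1.6 kcal/mol. Going from the gas phase to the SMD (solvation model based on density) continuum model of acetonitrile at B3LYP-D3(BJ)/def2-SVP, in electronic energy, lowers the barrier, counted from the reactant at its lowest located minimum, by 2.4 kcal/mol. For the step as a whole, the calculation has a reaction energy in electronic energy between the separate, relaxed molecules of the two sides at M06-2X/def2-TZVP//B3LYP-D3(BJ)/def2-SVP in the gas phase that comes to -20.2 kcal/mol.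

Next comes the geometry, where the two changing bonds can be read directly. On the breaking side, the computed path has C3-O9 at 1.38 Å at the reactant end of the path and C3-O9 at 1.70 Å at the transition state. The forecast of 1.88 Å for C3-O9 came out 0.18 Å too long. On the forming side, the optimised structures have C3-N5 at 1.43 Å at the product end of the path and C3-N5 at 1.83 Å at the transition state. The forecast of 1.98 Å for C3-N5 came out 0.15 Å too long, which counts as a hit.

The saddle point is characterised by a single imaginary frequency of 603i cm-1. C3-N5 makes up 45% of the stretching of the two forming and breaking bonds in the imaginary mode, and C3-O9 makes up 55% of the stretching of the two forming and breaking bonds in the imaginary mode.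

Bond orders and charges are the remaining evidence, so we should define them. The bond orders are of Wiberg's kind, in the IAO basis and the charges are IAO charges, at B3LYP-D3(BJ)/def2-SVP. The calculation reports C3-N5 with a bond order of 0.51 at the transition state and C3-O9 with a bond order of 0.57. Around C7 stand O9-C7 with a bond order of 1.26 and C7-N5 with a bond order of 1.56. N5 carries -0.33 e on N5 at the reactant end of the path and then -0.22 e on N5 at the transition state. O9 carries -0.33 e on O9 at the reactant end of the path and then -0.40 e on O9 at the transition state.

That leaves your second question: where on the path does this transition state stand? Along the path the bonds change in one stage. C3-N5 stands at 49% of its change in bond order at the transition state, and C3-O9 stands at 42% of its change in bond order. On average the two forming and breaking bonds stand at 45% of their change in bond order. The blind forecast that the transition state would be central holds: this is a central transition state.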